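Student: How high is the barrier when the formyl group in `C/C=C(/O)[C@@H](N)C=O` shifts from one carbon to another, and what does the saddle point look like?

Let me answer in two movements, a forecast made from the structures alone and then the calculation. The forecaster thought at once of a shift of the formyl group over three carbon atoms. It reasoned that the migrating carbon would have to bridge both termini in a tight arrangement of four centres. In the forecaster's view neither partial bond could be well developed there. The forecaster argued that the amino group would support positive character at the carbon that the formyl group leaves, and that the hydroxyl group would feed electron density into the framework. It reasoned that this polarisation should ease the climb but would not remove the cost of the bridged arrangement. The forecaster mistakenly judged a formyl group to be a poor migrating group (formyl is generally a good one in sigmatropic shifts), so it expected a demanding barrier. The forecaster thought the reaction would release only some energy, so it expected a central transition state. It pictured the migrating carbon about equidistant from both termini, and it expected the breaking bond to be somewhat longer than the forming one.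

Here is what the drawn structures say, with labels: `C/[CH:1]=[C:8](/O)[C@@H:5](N)[CH:2]=O>>C[C@@H:1]([CH:2]=O)/[C:8](O)=[CH:5]/N`. In the reactant the formyl carbon C2 is bonded to C5, which bears the amino group. In the product C2 is bonded to C1, which bears the methyl group. Between the two pictures C2-C1 forms and C5-C2 breaks. C8 bears the hydroxyl group and lies between the two termini; C8-C1 drops to a single bond and C5-C8 rises to a double bond. At the transition state the reacting atoms C1, C8, C5 and C2 form a ring of four atoms.

Bond orders (Wiberg, IAO basis) and IAO charges are ours, at B3LYP-D3(BJ)/def2-SVP on the geometries of the RGD1 data set. The saddle point and the energies are that set's own: electronic energies at B3LYP-D3/TZVP in the gas phase, each side as the set optimised it. The set assigned the saddle point to this reaction with a trained classifier, and it reports no path followed from it at a DFT level.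

Take the new bond to begin with. The optimised saddle point has a C2-C1 distance of 1.96 Å at the transition state. On this length, the forecast of 2.05 Å for C2-C1 is 0.09 Å longer than the calculated value and counts as a hit. The other contact of the formyl carbon appears as a C5-C2 distance of 1.91 Å. The forecast of 2.10 Å for C5-C2 is 0.19 Å longer than the calculated value.

Next comes the question of how far the bonds have changed. The bond orders show C2-C1 with a bond order of 0.47 and C5-C2 with a bond order of 0.49. Within the three-carbon frame they show C5-C8 with a bond order of 1.14 and C8-C1 with a bond order of 1.19. As shares of the whole change, C2-C1 has made 48% of its change in bond order, and C5-C2 has made 48% of its change in bond order. As for where the saddle point stands between the two sides: the blind forecast that the transition state would be central holds: the saddle point is central.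

Now the energies, which your question asked for. For the step as a whole the calculation finds a reaction energy of -6.7 kcal/mol. The way back has a reverse barrier of 53.4 kcal/mol above the product. In the forward direction the computed result is a 46.7 kcal/mol barrier above the reactant. The blind forecast of 38.0 kcal/mol for the barrier lies 8.7 kcal/mol under the calculated value.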